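The question is how the step `C[S@:9](=O)[O:1][CH2:4][C:7](c1cccnc1)=[CH2:3]>>C[S@@:9](=O)([CH2:3][C:7](c1cccnc1)=[CH2:4])=[O:1]` runs along its path from the reactant end to the product end. As drawn, from left to right, this step is a [2,3] rearrangement of an allyl sulfinate to an allyl sulfone.

In the reactant, `[CH2:3]=[C:7]([CH2:4][O:1][S@:9](C)=O)c1cccnc1`, S9 carries three groups: a methyl group, an oxygen that stands on sulfur alone, and O1. O1 links S9 to the methylene carbon C4, and C4 is joined to C7. C7 bears the pyridine ring and is drawn with a double bond to the terminal methylene carbon C3. In the product, `[CH2:4]=[C:7]([CH2:3][S:9](C)(=O)=[O:1])c1cccnc1`, S9 carries four groups: the same methyl group, the same oxygen, O1 and C3. O1 now stands on S9 alone. C4 is the terminal methylene carbon, doubly bonded to C7, and C3 is the methylene carbon between C7 and S9. The pyridine ring stays on C7 on both sides. As drawn, C3-S9 forms and C4-O1 breaks. In the same step, C7-C4 rises to a double bond, C3-C7 drops to a single bond and O1-S9 rises to a double bond. At the transition state the reacting atoms S9, O1, C4, C7 and C3 form a ring of five atoms.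

Unless something else is named, an energy here is an electronic energy at B3LYP-D3(BJ)/def2-SVP in the gas phase, and a barrier is counted from the minimum at the reactant end of the path. By bond order is meant the Wiberg bond order in the IAO basis, by charge the IAO charge.

The bonds to watch are C3-S9 and C4-O1: 3% into the stretch of the path in which the bonds change, the electronic energy at B3LYP-D3(BJ)/def2-SVP in the gas phase stands at 19.3 kcal/mol above the minimum at the reactant end of the path; C3-S9 is 2.70 Å long (bond order 0.04), C4-O1 is 1.55 Å long (0.86).

Where does the transition state lie on this path? The transition state lies at 36% of the stretch of the path in which the bonds change. How far have the two drawn bonds changed there? The two forming and breaking bonds have made 45% of their change in bond order at the transition state, on average: by that measure (under 40% early, over 60% late) it is central; where it lies on the way, in per cent of the stretch, is another measure. Which of them has come further at that point? C4-O1 is further along than C3-S9 at the transition state.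

How high does the transition state stand? The climb comes out as a 35.5 kcal/mol barrier in electronic energy above the minimum at the reactant end of the path at B3LYP-D3(BJ)/def2-SVP in the gas phase. Beside it stands a 36.1 kcal/mol barrier in electronic energy above the minimum at the reactant end of the path at ωB97M-V/def2-TZVP//B3LYP-D3(BJ)/def2-SVP in the gas phase.

Do C4-O1 and C3-S9 change together or one after the other? Along the path C4-O1 changes before C3-S9. The path has a single stage.

Then the bonds to read are again C3-S9 and C4-O1: 76% into the stretch of the path in which the bonds change, the electronic energy at B3LYP-D3(BJ)/def2-SVP in the gas phase stands at 23.3 kcal/mol above the minimum at the reactant end of the path; C3-S9 is 2.18 Å long (bond order 0.53), C4-O1 is 2.49 Å long (0.07). The point at 76% of that stretch is not the path's end: its energy stands 20.1 kcal/mol above the minimum at the product end of the path. The calculation finds a reaction energy in electronic energy between the minima at the two ends of the path at B3LYP-D3(BJ)/def2-SVP in the gas phase that comes to 3.2 kcal/mol. Oxidised sulfur needs a larger basis than def2-SVP. This step's reaction energy is better taken from ωB97M-V/def2-TZVP, which on the same geometries gives -11.2 kcal/mol. In electronic energy the step is therefore downhill, not uphill.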